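Start with the drawing, and leave the energies aside for a moment: `COc1cccc([CH2:6][CH2:4][S@+:2](C)[CH2-:8])c1>>C[S:2][CH3:8].COc1cccc([CH:6]=[CH2:4])c1`. What sits on the reacting atoms? S2 carries a positive formal charge and three carbons: a methyl group, C4 and C8. C8 is a methylene end with a negative formal charge, and S2 is its one heavy neighbour. C4 is a methylene group that links S2 to C6. C6 carries two hydrogens, one of them H6, and a benzene ring with a methoxy group meta to the side chain. Two carbons therefore separate S2 from the ring.

Now compare the two sides of the arrow. Which hydrogen moves? H6 starts on C6 and ends on C8, so H6-C8 forms and H6-C6 breaks. What does S2 keep? It keeps the methyl carbon and C8, and C4-S2 is lost. C6-C4 rises to a double bond. You are left with the sulfide `CSC` and the alkene `C=Cc1cccc(OC)c1`.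

As drawn, from left to right, this step is an alpha',beta elimination of a free sulfonium ylide over five centres, the ylide carbon taking the beta hydrogen, giving an alkene and a sulfide.

The saddle point and the minima on both sides were optimised at B3LYP-D3(BJ)/def2-SVP, and each other level here is a single point on those structures. That leaves three questions for you. How high is the saddle point above the ylide? What is the reaction energy? And how far do these numbers differ from level to level?

What follows is electronic energy at B3LYP-D3(BJ)/def2-SVP in the gas phase wherever nothing else is named, with each barrier counted from the reactant at its lowest located minimum.

Begin at the geometry's own level. For the saddle point, the calculation finds a 9.5 kcal/mol barrier in electronic energy above the reactant at its lowest located minimum at B3LYP-D3(BJ)/def2-SVP in the gas phase. For the whole step, you get a -33.4 kcal/mol reaction energy in electronic energy between the separate, relaxed molecules of the two sides at B3LYP-D3(BJ)/def2-SVP in the gas phase.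

Next, keep the structures and take the first single point. The saddle point now comes out with a 9.8 kcal/mol barrier in electronic energy above the reactant at its lowest located minimum at PBE0-D3(BJ)/def2-SVP//B3LYP-D3(BJ)/def2-SVP in the gas phase. The step itself has a -28.9 kcal/mol reaction energy in electronic energy between the separate, relaxed molecules of the two sides at PBE0-D3(BJ)/def2-SVP//B3LYP-D3(BJ)/def2-SVP in the gas phase. How large is the shift in the barrier? In electronic energy in the gas phase, the change from B3LYP-D3(BJ)/def2-SVP to PBE0-D3(BJ)/def2-SVP//B3LYP-D3(BJ)/def2-SVP moves the barrier, counted from the reactant at its lowest located minimum, by 0.3 kcal/mol, which counts as about the same.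

One single point remains, on those same structures. Here the saddle point has a 12.7 kcal/mol barrier in electronic energy above the reactant at its lowest located minimum at ωB97X-D/def2-SVP//B3LYP-D3(BJ)/def2-SVP in the gas phase. For the step, the computed value is a -32.9 kcal/mol reaction energy in electronic energy between the separate, relaxed molecules of the two sides at ωB97X-D/def2-SVP//B3LYP-D3(BJ)/def2-SVP in the gas phase. And the shift this time? In electronic energy in the gas phase, the change from B3LYP-D3(BJ)/def2-SVP to ωB97X-D/def2-SVP//B3LYP-D3(BJ)/def2-SVP raises the barrier, counted from the reactant at its lowest located minimum, by 3.2 kcal/mol.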